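`CC(C)[C@@H:2]([CH2:6][CH:4]=[CH2:8])[CH:7]=[CH2:1]>>CC(C)/[CH:2]=[CH:7]/[CH2:1][CH2:8][CH:4]=[CH2:6]`

`C[Si](C)(C)O[C@@H:2]([CH2:6][CH:4]=[CH2:8])[CH:7]=[CH2:1]>>C[Si](C)(C)O/[CH:2]=[CH:7]/[CH2:1][CH2:8][CH:4]=[CH2:6]`

Read from left to right, both reactions drawn here are of one class: each is a Cope rearrangement.

In both reactions the reacting frame stays the same: a chain of six carbons, running C1, C7, C2, C6, C4, C8, with a double bond at each end, C7-C1 and C8-C4. In both, C8-C1 forms and C6-C2 breaks. In the same step, C7-C1 and C8-C4 each drop to a single bond, while C2-C7 and C4-C6 each rise to a double bond. One group separates the two reactants, and it stands on C2, the stereocentre drawn in each, an atom that loses a bond as C6-C2 breaks. The isopropyl member carries an isopropyl group there, bound through its central carbon, and its reactant is a hydrocarbon. The trimethylsiloxy member carries a trimethylsiloxy group there, bound through oxygen, and that oxygen is joined to a silicon bearing three methyl groups. Each product is an open chain with a terminal double bond, C4-C6, and an internal one, C2-C7, linked through the methylene carbons C1 and C8. The changed group stays on C2, now a carbon of the internal double bond, and it is drawn trans to C1.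

Which barrier is the lower is said only for gaps over 1.0 kcal/mol; a barrier means, for both members, the height above the reactant at its lowest located minimum; the level B3LYP-D3(BJ)/def2-SVP and the gas phase hold for every barrier here; both kinds of energy rest on the geometries computed at B3LYP-D3(BJ)/def2-SVP, and the harmonic frequencies are computed there too; a free energy here means 298.15 K and an ideal gas at 1 atm for every molecule.

In electronic energy the barrier is 31.7 kcal/mol for the isopropyl member and 32.5 kcal/mol for the trimethylsiloxy member, a gap of 0.8 kcal/mol: too close to call.

In free energy one finds a barrier of 32.0 kcal/mol for the isopropyl member and of 33.3 kcal/mol for the trimethylsiloxy member; between the two lies a gap of 1.3 kcal/mol, the isopropyl member being the lower.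

With the change of the kind of energy the isopropyl member's barrier moves by +0.3 kcal/mol and the trimethylsiloxy member's by +0.8 kcal/mol; taken as the trimethylsiloxy member's barrier less the isopropyl member's, the gap is +0.8 kcal/mol in electronic energy and +1.3 kcal/mol in free energy, a move of 0.5 kcal/mol.

Over 249 counted pairs, made of 192 reactions of this class, a barrier's move has a median size of 0.7 kcal/mol, a gap's move one of 0.4 kcal/mol, and eight of ten gaps move by no more than 0.7 kcal/mol; the order that is called in electronic energy, in 150 pairs, stands in free energy in 139, is turned round in none and is too close to call in 11; this pair is one of those counted.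

For a further pair of this class, the estimate of the gap in free energy is the gap in electronic energy, to within 0.7 kcal/mol in eight cases of ten; the barriers themselves move somewhat further: 0.7 kcal/mol in the median against 0.4 kcal/mol, less than twice as far; these numbers are on the change of the kind of energy alone, not on how true the harmonic treatment is.

Worked on this pair: a move of 0.5 kcal/mol, within the 0.7 kcal/mol that eight of ten keep; too close to call in electronic energy, the pair's order is called in free energy: the isopropyl member has the lower barrier.

How often such an estimate holds was counted on some computed cases of the class; for further cases it may hold less often.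

The electronic barriers are better taken from ωB97M-V/def2-TZVP, which on the same geometries gives 37.9 kcal/mol for the isopropyl member and 39.6 kcal/mol for the trimethylsiloxy member.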